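Start with the atoms that will react in `C/[N+:4]([CH2-:7])=[CH:3]/[C:2](C)=[O:1]`. N4 carries a methyl group and stands between two carbons. C7 is a bare methylene end with no substituent. C3 carries one hydrogen and the acetyl group, whose carbonyl carbon is C2 and whose oxygen is O1. The second molecule, `FC(F)C[C:6]#[CH:5]`, is a terminal alkyne. C5 carries only its hydrogen, and C6 carries a two-carbon chain that ends in a carbon with two fluorines.

Which atoms can join? C3 and C7 each take one alkyne carbon, and there are two ways to pair them. Either product has a five-membered ring of one nitrogen and four carbons. On the substituted carbon at unsubstituted carbon path, C3-C5 and C7-C6 form: `C/[N+:4]([CH2-:7])=[CH:3]/[C:2](C)=[O:1].FC(F)C[C:6]#[CH:5]>>C[N:4]1[CH2:7][C:6](CC(F)F)=[CH:5][C@H:3]1[C:2](C)=[O:1]`. On the substituted carbon at substituted carbon path, C3-C6 and C7-C5 form: `C/[N+:4]([CH2-:7])=[CH:3]/[C:2](C)=O.FC(F)C[C:6]#[CH:5]>>C[N:4]1[CH2:7][CH:5]=[C:6](CC(F)F)[C@H:3]1[C:2](C)=O`. In both drawn products the triple bond C5-C6 has become the ring double bond, and the double bond C3-N4 has become a single bond.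

What should the structures alone lead one to expect? The forecaster reasoned that the remote fluorines would polarize the triple bond only weakly. The forecaster judged that the arrangement of the two substituted centers would decide the matter. With C3 bonded to C6, the acetyl group and the chain should stand on adjacent ring carbons and should get in each other's way during the approach. With C3 bonded to C5, neither new bond should join two substituted atoms. The forecaster expected that the substituted carbon at unsubstituted carbon path would have the lower barrier. The level is ωB97M-V/def2-TZVP//B3LYP-D3(BJ)/def2-SVP in the gas phase, the energies are given in electronic energy and a barrier is counted from the separated molecules, unless something else is named. The blind forecast that the substituted carbon at unsubstituted carbon path would have the lower barrier does not hold: the barrier in electronic energy above the separated molecules at ωB97M-V/def2-TZVP//B3LYP-D3(BJ)/def2-SVP in the gas phase on the substituted carbon at substituted carbon path, 5.7 kcal/mol, and that on the substituted carbon at unsubstituted carbon path, 5.9 kcal/mol, are about the same.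

What do the forming bonds measure at each transition state? The acetyl carbonyl group at that point is s-cis to the reacting double bond C3-N4 on both paths. C7-C6 at the transition state of the substituted carbon at unsubstituted carbon path, 2.30 Å, is shorter than C3-C5, 2.49 Å. The rival path has its own pair of distances: C3-C6 at the transition state of the substituted carbon at substituted carbon path, 2.58 Å, is longer than C7-C5, 2.25 Å.

How much of each new bond exists at these points? Bond orders are Wiberg bond orders in the IAO basis, at B3LYP-D3(BJ)/def2-SVP. C3-C5 stands at 21% of its change in bond order at the transition state of the substituted carbon at unsubstituted carbon path, and C7-C6 stands at 27% of its change in bond order. On the other path, C3-C6 stands at 18% of its change in bond order at the transition state of the substituted carbon at substituted carbon path, and C7-C5 stands at 29% of its change in bond order. As for the position of the saddle points along the reaction, the transition state is early in both paths.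

How do the two barriers stand against each other? The barrier in electronic energy above the separated molecules at ωB97M-V/def2-TZVP//B3LYP-D3(BJ)/def2-SVP in the gas phase of the substituted carbon at unsubstituted carbon path and that of the substituted carbon at substituted carbon path lie 0.2 kcal/mol apart, which counts as about the same. The substituted carbon at substituted carbon path and the substituted carbon at unsubstituted carbon path lie too close to name a winner.

What of the two ring products, `CC(=O)[C@@H]1C=C(CC(F)F)CN1C` and `CC(=O)[C@@H]1C(CC(F)F)=CCN1C`? The reaction energy in electronic energy between the separate, relaxed molecules of the two sides at ωB97M-V/def2-TZVP//B3LYP-D3(BJ)/def2-SVP in the gas phase on the substituted carbon at substituted carbon path, -72.4 kcal/mol, and that on the substituted carbon at unsubstituted carbon path, -72.1 kcal/mol, are about the same.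

One comparison remains, from the calculation that supplied the geometries. There, the barrier in electronic energy above the separated molecules at B3LYP-D3(BJ)/def2-SVP in the gas phase on the substituted carbon at substituted carbon path, 2.2 kcal/mol, and that on the substituted carbon at unsubstituted carbon path, 2.9 kcal/mol, are about the same.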